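`C=C/[CH:8]=[N+:1](/C)[O-:9].NC(=O)[CH:4]=[CH2:5]`

I start with the ring. Five atoms take part: C8, N1, O9, C5 and C4. Three of them come from one molecule, `C=C/[CH:8]=[N+:1](/C)[O-:9]`. There C8 is doubly bonded to N1, N1 carries a methyl group and the positive formal charge, and O9 carries the negative one. A vinyl group hangs on C8. The other two atoms come from `NC(=O)[CH:4]=[CH2:5]`, where C4 bears the amide group and C5 is the methylene end of the double bond.

Now the product, `C=C[C@H:8]1[N:1](C)[O:9][CH2:5][C@@H:4]1C(N)=O`. I compare atom by atom. C8-C4 forms. O9-C5 forms. That makes two new bonds, and they close a saturated five-membered ring. C8-N1 drops to a single bond. C4-C5 drops to a single bond. The vinyl group and the amide group end up on neighbouring ring carbons. The arrangement at the saddle point is endo, with the amide carbonyl group s-cis to the reacting C4-C5 double bond.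

My questions are these. How many stages does the path have? Where on it does the transition state lie? How long are the two forming bonds near the top, and how long near the end? How high is the climb?

I fix the conventions, then I walk. On bonding, bond orders are Wiberg bond orders in the IAO basis. On energies, unless something else is named, an energy here is an electronic energy at B3LYP-D3(BJ)/def2-SVP in the gas phase, and a barrier is counted from the complex of the two partners.

The stages I settle at once: the path has a single stage.

I go to the middle of the stretch and look at the two gaps, carbon to carbon and oxygen to carbon. 51% into the stretch of the path in which the bonds change, the electronic energy at B3LYP-D3(BJ)/def2-SVP in the gas phase stands at 15.0 kcal/mol above the complex of the two partners; C8-C4 is 2.29 Å long (bond order 0.30), O9-C5 is 1.90 Å long (0.47).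

The top cannot be distant from here, I think, and I ask for its place. In the calculation, the transition state comes at 55% of the stretch of the path in which the bonds change. As for its character, judged by how far the bond changes have come, the transition state is central.

Each new bond has its own midpoint, and I note both. For the carbon-carbon bond, C8-C4 reaches half of its change at 65% of the stretch of the path in which the bonds change. For the oxygen-carbon bond, O9-C5 reaches half of its change at 52% of that stretch.

Now the height. The computed path has a barrier of 15.2 kcal/mol in electronic energy above the complex of the two partners at B3LYP-D3(BJ)/def2-SVP in the gas phase. A single-point energy on the same geometries yields a barrier of 15.9 kcal/mol in electronic energy above the complex of the two partners at ωB97M-V/def2-TZVP//B3LYP-D3(BJ)/def2-SVP in the gas phase.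

What remains is the product end. I look once more at the same two distances and at the energy, close to where the ring is finished. 96% into the stretch of the path in which the bonds change, the electronic energy at B3LYP-D3(BJ)/def2-SVP in the gas phase stands at 5.2 kcal/mol below the complex of the two partners; C8-C4 is 1.74 Å long (bond order 0.83), O9-C5 is 1.48 Å long (0.91).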